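Three bonds have to be made or broken in `CN1[CH2:1][CH:5]=[C:7](c2ncco2)[CH2:6]1>>Cn1[cH:1][cH:5][c:7](-c2ncco2)[cH:6]1.[H][H]`: H1-H6 forms, while H1-C1 and C6-H6 break. As drawn, from left to right, this step is a loss of dihydrogen from a five-membered ring (a 1,4-elimination across the ring).

What is the molecule that loses them? The reactant `CN1[CH2:1][CH:5]=[C:7](c2ncco2)[CH2:6]1` holds a five-membered ring of one nitrogen and four carbons. Going round from the nitrogen, the ring atoms are C1, C5, C7 and C6, and C6 closes back onto the nitrogen. The nitrogen bears a methyl group, and C5 and C7 share the one double bond of this ring.

What sits at the reacting atoms? C1 and C6 are methylene carbons, each bound to the ring nitrogen and each bearing two hydrogens: H1 and a second hydrogen on C1, H6 and a second hydrogen on C6. C5 bears one hydrogen. C7 bears none and carries the oxazole ring instead. C6 therefore stands next to the substituted carbon, and C1 stands next to C5.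

What is the substituent? The oxazole is a second five-membered ring, with one oxygen, one nitrogen and three carbons. It is bound to C7 through the carbon that lies between its oxygen and its nitrogen.

What is new on the product side? In `Cn1[cH:1][cH:5][c:7](-c2ncco2)[cH:6]1` the five-membered ring around the methyl-bearing nitrogen has become a pyrrole: C1-C5 rises to a double bond, C7-C6 rises to a double bond, and C5-C7 drops to a single bond. C1 and C6 each bear one hydrogen, and H1 and H6 leave as `[H][H]`.

Both barriers are electronic energies in the gas phase, counted from the reactant at its lowest located minimum, on geometries from B3LYP-D3(BJ)/def2-SVP.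

The barrier of this step: 47.2 kcal/mol at B3LYP/def2-SVP; 45.7 kcal/mol at B3LYP-D3(BJ)/def2-SVP; the move, -1.5 kcal/mol.

In its class, 149 steps computed alike, the same change comes to -1.5 kcal/mol in the median and to between -2.1 kcal/mol and -0.9 kcal/mol in eight of ten: this step lies inside that span.

A next step of this class computed alike: its barrier at B3LYP/def2-SVP plus the class's median, give or take 0.6 kcal/mol, is what to expect at B3LYP-D3(BJ)/def2-SVP: it held in eight of ten or more of these steps.

Tried on this step: 45.7 kcal/mol expected, 45.7 kcal/mol found at B3LYP-D3(BJ)/def2-SVP: off by 0.0 kcal/mol, inside the allowance.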